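At the reactant end of the path, every bond stands as drawn on the left of this arrow: `CSC(=S)O[CH2:2][CH2:8][O:1][C:6](C)=[O:9]>>CSC(=S)O[CH:2]=[CH2:8].C[C:6](=[O:1])[OH:9]`. The step drawn here, read from left to right, is an ester pyrolysis (syn elimination of an acid from a carboxylic or carbonic ester).

What is the molecule at that end? It is `CSC(=S)O[CH2:2][CH2:8][O:1][C:6](C)=[O:9]`, a two-carbon chain in which C2 is joined to C8 and each of these two carbons carries one oxygen. Each oxygen belongs to an ester linkage of its own, and the two linkages are of different kinds.

What stands on C8? This carbon bears two hydrogens and O1. O1 is joined to C6, the carbonyl carbon of an acetate group. C6 also carries a methyl group and the doubly bonded O9.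

What stands on C2? This carbon bears H2, a second hydrogen and an unlabelled oxygen. That oxygen is joined to a thiocarbonyl carbon, which carries a doubly bonded sulfur and a methylthio group. This whole group lies outside the labelled set of reacting atoms, and it stands directly on C2.

What comes out at the other end? There are two molecules. One is acetic acid, `C[C:6](=[O:1])[OH:9]`, which holds C6, O1, O9 and H2. The other is the alkene `[CH2:8]=[CH:2]OC(=S)SC`, in which C2 keeps the oxygen of the thiocarbonyl group and C8 has become a methylene end.

Which bonds form and which break? One bond forms: H2-O9 forms, joining the hydrogen from C2 to the carbonyl oxygen of the acetate. Two bonds break: H2-C2 breaks, and C8-O1 breaks, parting the acetate from the chain.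

Which bonds change their order? C2-C8 rises to a double bond, and this is the double bond of the alkene. O1-C6 rises to a double bond, and C6-O9 drops to a single bond. The two oxygens of the acetate thus exchange their roles: O1 enters as the ester oxygen and ends as the carbonyl oxygen of the acid, while O9 enters as the carbonyl oxygen and ends as its hydroxyl oxygen.

Which atoms take part in the ring? At the saddle point the reacting atoms form a ring of six atoms: H2, O9, C6, O1, C8 and C2.

Counted from the minimum at the reactant end of the path, the energies are electronic, at B3LYP-D3(BJ)/def2-SVP in the gas phase; how far a bond has come is measured by the share made of its change in Wiberg bond order from end to end of the path. 49.9 kcal/mol is the barrier, +10.7 kcal/mol the reaction energy. The saddle point has H2-O9 at 1.23 Å (bond order 0.42), H2-C2 at 1.39 Å (bond order 0.41) and C8-O1 at 1.91 Å (bond order 0.44). 54%: so far, on the mean, the three forming and breaking bonds have come at the saddle point; over 54 steps of the class, computed alike, the median is 53%, and the middle eight tenths run from 50% to 55%: this step lies at the upper edge of that span, within a point of its end. Halved at the median of their reaction energies, +9.6 kcal/mol, these steps show a median of 52% at the saddle points of the less uphill half and of 54% in the other half: 2 points apart, the less uphill half the less far along, but step by step the tie is weak (a correlation of +0.35 between reaction energy and progress; under +0.50): in this class the two halves do not part clearly; this step is of the more uphill half. Its class beside two others computed alike, in the order of their median reaction energies; each gives that median and the median of how far the bonds have come at the saddle points: 57 steps of the kind a 1,3-dipolar cycloaddition of an azomethine imine to an alkyne: -58.7 kcal/mol, 24%; 43 steps of the kind a retro-Diels-Alder loss of an alkene from a bicyclooctadiene to an arene: -10.3 kcal/mol, 50%; this step's own class, 54 steps: +9.6 kcal/mol, 53%. Eight of ten or more of the steps of this step's class keep within 3 points of its median; allow for as much on a next step of the class.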